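A: Here is the step: `CC(C)Oc1ccc(-[c:7]2[n:8][n:4][n:5](C)[n:3]2)cc1>>CC(C)Oc1ccc([C:7]#[N+:3][N-:5]C)cc1.[N:8]#[N:4]`. C7-N8 and N5-N4 have to break, and no bond has to form between atoms that stand apart: C7-N3 and N4-N8 are both ring bonds as drawn.

B: Walk me round the ring, atom by atom. What is joined to what?

A: It has five members: C7, N8, N4, N5, N3, and back to C7. C7 carries the aryl ring, N5 carries the methyl group, and the isopropoxy group stands para to C7 on the aryl ring. No bond of the aryl ring or of the isopropoxy group changes.

B: Cut those two ring bonds, then. Which atoms come away?

A: N8 and N4, the two neighbours in the ring. Each keeps the other as its one partner, so they leave as dinitrogen, and N4-N8 is the triple bond of that small molecule.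

B: And what stays on the aryl ring?

A: An open chain of C7, N3 and N5, with the methyl group at its far end. C7 keeps the aryl ring and N3 as neighbours. N3 keeps C7 and N5. N5 keeps N3 and the methyl carbon.

B: How is that chain drawn?

A: C7-N3 is a triple bond in the product as drawn. N3 bears a formal positive charge and N5 a formal negative charge, and the ring as drawn bears no formal charges at all.

B: Good, the atoms are clear. How high is the barrier for this step?

A: Each number in a solvent rests on single points at the gas-phase geometries, in electronic energy at B3LYP-D3(BJ)/def2-SVP, and is set against the gas phase; the barrier is counted from the minimum at the reactant end of the path; up to 0.5 kcal/mol counts as about the same. The calculation gives a barrier of 43.9 kcal/mol in the gas phase.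

B: With the conductor-like model, acetonitrile raises the barrier by 3.0 kcal/mol; toluene raises it by 1.7 kcal/mol. With SMD, acetonitrile raises the barrier by 4.1 kcal/mol; toluene raises it by 2.6 kcal/mol.

A: The two continuum models part most for acetonitrile: SMD gives a barrier 1.1 kcal/mol higher than the conductor-like model.

B: By charge is meant the IAO charge.

A: The labelled atoms are C7, the one ring carbon, and N3, N4, N5 and N8, the ring nitrogens as drawn; at them C7-N8 and N5-N4 break, and C7-N3 and N4-N8 are triple bonds in the products. At the transition state the labelled atoms bear 0.46 e less charge, signs aside, than at the reactant end of the path. Take 100 steps computed alike whose labelled atoms bear over 0.10 e less charge, signs aside, at the transition state: acetonitrile in the conductor-like model lowers the barrier in 31 of them, leaves it about the same in 35 and raises it in 34; this step is among the 34 with the higher barrier; in SMD acetonitrile raises this step's barrier.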